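`[N-:1]=[N+:9]=[O:6].C[C:8](C)=[CH:5]C(=O)C(F)(F)F`

Start with the ring of five reacting atoms at the saddle point, N1, N9, O6, C5 and C8, and with the reaction that passes through it: `[N-:1]=[N+:9]=[O:6].C[C:8](C)=[CH:5]C(=O)C(F)(F)F>>C[C:8]1(C)[N:1]=[N:9][O:6][C@H:5]1C(=O)C(F)(F)F`. As drawn, from left to right, this step is a 1,3-dipolar cycloaddition of nitrous oxide to an alkene.

What can you read off the drawing? The end nitrogen N1 carries the formal minus charge, N9 the formal plus, and O6 stands at the other end of that chain. In the alkene, C8 holds two methyl groups, and C5 holds a hydrogen and a carbonyl group with a trifluoromethyl group on it. Which bonds change? Two bonds form, O6-C5 and N1-C8. The C5-C8 bond drops to a single bond, and the O6-N9 bond drops to a single bond. The product holds a five-membered ring, with C8 and C5 as its two carbons. At the saddle point the carbonyl group on C5 is s-cis: its oxygen stands on the same side of its bond to C5 as the double bond C5-C8.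

Where was this saddle point found? The saddle point and the minima on both sides were optimised at B3LYP-D3(BJ)/def2-SVP. Every other level here is a single point on those geometries, namely B3LYP-D3(BJ)/6-31G(d) and M06-2X/6-31G(d). How high is the barrier at each level, and how far apart do the numbers lie? Keep in mind that unless something else is named, barriers are counted from the separated molecules and given in electronic energy, in the gas phase, at B3LYP-D3(BJ)/def2-SVP.

Take the shifts first. What does a new basis set on the same functional do to the barrier? From B3LYP-D3(BJ)/def2-SVP to B3LYP-D3(BJ)/6-31G(d)//B3LYP-D3(BJ)/def2-SVP the barrier, counted from the separated molecules, falls by 2.1 kcal/mol; both barriers are in electronic energy in the gas phase. And a level that differs from the geometry's own in functional and in basis set? From B3LYP-D3(BJ)/def2-SVP to M06-2X/6-31G(d)//B3LYP-D3(BJ)/def2-SVP the barrier, counted from the separated molecules, rises by 1.8 kcal/mol; both barriers are in electronic energy in the gas phase.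

Now you can have the barriers themselves, in the same order. The starting value is a barrier of 28.4 kcal/mol in electronic energy above the separated molecules at B3LYP-D3(BJ)/def2-SVP in the gas phase. Next comes a barrier of 26.3 kcal/mol in electronic energy above the separated molecules at B3LYP-D3(BJ)/6-31G(d)//B3LYP-D3(BJ)/def2-SVP in the gas phase. Then you have a barrier of 30.2 kcal/mol in electronic energy above the separated molecules at M06-2X/6-31G(d)//B3LYP-D3(BJ)/def2-SVP in the gas phase.

What about the two ends of the path? In the same order of levels, the calculation gives a -0.1 kcal/mol reaction energy in electronic energy between the separate, relaxed molecules of the two sides at B3LYP-D3(BJ)/def2-SVP in the gas phase. Next comes a -4.5 kcal/mol reaction energy in electronic energy between the separate, relaxed molecules of the two sides at B3LYP-D3(BJ)/6-31G(d)//B3LYP-D3(BJ)/def2-SVP in the gas phase. Then you have a -11.9 kcal/mol reaction energy in electronic energy between the separate, relaxed molecules of the two sides at M06-2X/6-31G(d)//B3LYP-D3(BJ)/def2-SVP in the gas phase. Outside that comparison, ωB97M-V/def2-TZVP, which benchmarks usually find more accurate, gives this step a barrier of 33.2 kcal/mol and a reaction energy of -6.2 kcal/mol on the same geometries.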